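`C=C/C=C/[c:5]1o[cH:4][cH:3][cH:2]1.C[N:7]=[O:1]`

On seeing the two structures, the forecaster thought of a cycloaddition in which the furan ring would supply four carbon atoms and the nitrogen-oxygen double bond the other two. The forecaster reasoned that the nitroso partner would have a low-lying empty orbital, so the electronic part of the barrier should stay small. Against that, it reasoned that the furan would have to give up its cyclic delocalisation. The forecaster argued as well that joining two molecules into one should cost entropy in the free energy. From these weights it guessed its barrier.

For the geometry, the forecaster thought that bonding to nitrogen would run ahead of bonding to oxygen. The dienyl chain on C5 was expected to delay the oxygen end further through its conjugation. The nitrogen contact should therefore be the tighter of the two at the saddle point, and both were expected to be still long. The forecaster judged that the bonds would be only partly made and that the furan would keep much of its planarity, while the loss of delocalisation should pull toward the product side. Its guess for the position of the transition state was central.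

Now let us put names on the board: partner A is `C=C/C=C/[c:5]1[cH:2][cH:3][cH:4]o1`, which bears C2, C3, C4 and C5, and partner B is `C[N:7]=[O:1]`, which bears O1 and N7. As drawn, C4-N7 forms and C5-O1 forms, and the reacting atoms form a ring of six atoms at the endo transition state. In the furan, C4-C3 drops to a single bond, C2-C5 drops to a single bond, and C3-C2 rises to a double bond, while in the nitroso partner N7-O1 drops to a single bond.

We start with the nitrogen end. The optimised saddle point has C4-N7 measuring 1.60 Å at the transition state, against C4-N7 measuring 1.50 Å at the product end of the path. On that distance, the blind forecast of 2.05 Å for C4-N7 at the transition state is 0.45 Å longer than the calculated value.

We move across the ring to oxygen. Here the same structure shows C5-O1 measuring 1.97 Å, and the path ends with C5-O1 measuring 1.46 Å at the product end of the path. The blind forecast of 2.40 Å for C5-O1 at the transition state is 0.43 Å longer than the calculated value.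

What moves at the saddle point? The structure carries a single imaginary frequency of 329i cm-1, and of the stretching of the two forming bonds in the imaginary mode, C5-O1 makes up 92%.

Before we talk about electrons we fix our terms: charges are IAO charges and bond orders are Wiberg bond orders in the IAO basis, at B3LYP-D3(BJ)/def2-SVP. Between the partners, partner A has given up 0.32 e of charge at the transition state. On the oxygen we find -0.24 e on O1 at the reactant end of the path and -0.41 e on O1 at the transition state. For the new bonds, the bond order of C4-N7 at the transition state, 0.79, is larger than that of C5-O1, 0.40. Counted as progress, C4-N7 has covered 84% of the way to its product bond order at the transition state, and C5-O1 has covered 44% of the way to its product bond order. Averaged over both, the two forming bonds have made 64% of their change in bond order on average. As to where the saddle point lies on the path: the blind forecast that the transition state would be central does not hold: the saddle point is late.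

That leaves the energy, and we need a convention for it: energies are given in free energy (low modes after Grimme, 1 M) at ωB97M-V/def2-TZVP//B3LYP-D3(BJ)/def2-SVP in the gas phase, unless something else is named, and a barrier is counted from the separated molecules. The product side comes first, where the calculation gives a reaction energy of 11.8 kcal/mol in free energy (low modes after Grimme, 1 M) between the separate, relaxed molecules of the two sides at ωB97M-V/def2-TZVP//B3LYP-D3(BJ)/def2-SVP in the gas phase. For the climb itself we write down a barrier in free energy (low modes after Grimme, 1 M) above the separated molecules at ωB97M-V/def2-TZVP//B3LYP-D3(BJ)/def2-SVP in the gas phase that comes to 31.5 kcal/mol. Set beside this number, the blind forecast of 24.0 kcal/mol for the barrier in free energy (low modes after Grimme, 1 M) above the separated molecules at ωB97M-V/def2-TZVP//B3LYP-D3(BJ)/def2-SVP in the gas phase lies 7.5 kcal/mol under the calculated value.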